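Propanoyl member: `CCC(=O)[C@H:3]1[CH2:8][C:1](C(F)(F)F)=[N:4]1>>CCC(=O)/[CH:3]=[N:4]/[C:1](C(F)(F)F)=[CH2:8]`. 2-pyridyl member: `FC(F)(F)[C:1]1=[N:4][C@H:3](c2ccccn2)[CH2:8]1>>FC(F)(F)[C:1](/[N:4]=[CH:3]/c1ccccn1)=[CH2:8]`.

Each of the two reactions drawn here, read from left to right, is a four-electron ring opening of a 1-azetine.

One group is all that changes between the two structures: C3 carries a propanoyl group in the propanoyl member and a 2-pyridyl group in the 2-pyridyl member. The rest of the drawing is shared. Each reactant is a four-membered ring of C3, C8, C1 and N4, with a double bond between C1 and N4. C1 bears a trifluoromethyl group, C8 is a methylene carbon, and C3 is a stereocentre holding one hydrogen and the varied group. In the propanoyl member, C3 is bonded to a ketone carbonyl carbon, and an ethyl group stands on the far side of that carbonyl. In the 2-pyridyl member, C3 is bonded to the ring carbon next to the pyridine nitrogen. In both reactions C8-C3 breaks, so the ring opens. N4-C3 rises to a double bond, C8-C1 rises to a double bond, and C1-N4 drops to a single bond. The varied group stands directly on C3, an atom of the breaking bond. Each product is an open chain: a methylene end, C8, double-bonded to C1, which bears the trifluoromethyl group and is joined through N4 to C3, with the varied group still on C3.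

The energies at both levels rest on the geometries optimised at B3LYP-D3(BJ)/def2-SVP; electronic energy and the gas phase hold for every barrier here; which barrier is the lower is said only for gaps over 1.0 kcal/mol; either member's barrier starts from the reactant at its lowest located minimum. For the propanoyl member the barrier at B3LYP-D3(BJ)/def2-SVP is 31.7 kcal/mol, for the 2-pyridyl member it is 27.6 kcal/mol; between the two lies a gap of 4.1 kcal/mol, the 2-pyridyl member being the lower. At B3LYP-D3(BJ)/def2-TZVP, the propanoyl member has a barrier of 30.6 kcal/mol and the 2-pyridyl member one of 26.6 kcal/mol; between the two lies a gap of 4.0 kcal/mol, the 2-pyridyl member being the lower. Set against B3LYP-D3(BJ)/def2-SVP, B3LYP-D3(BJ)/def2-TZVP moves the propanoyl member's barrier by -1.1 kcal/mol and the 2-pyridyl member's by -1.0 kcal/mol; taken as the 2-pyridyl member's barrier less the propanoyl member's, the gap is -4.1 kcal/mol at B3LYP-D3(BJ)/def2-SVP and -4.0 kcal/mol at B3LYP-D3(BJ)/def2-TZVP, a move of 0.1 kcal/mol. Taking the counted pairs of the class together, 399 pairs of 336 reactions, the median size of a barrier's move is 1.3 kcal/mol, that of a gap's move 0.3 kcal/mol; 1.0 kcal/mol or less holds for eight of ten gaps; where the gap is called at B3LYP-D3(BJ)/def2-SVP, in 266 pairs, the order holds at B3LYP-D3(BJ)/def2-TZVP in 243, turns in none and is too close to call in 23; this pair is one of those counted. Should a further pair of this class come up, the gap at B3LYP-D3(BJ)/def2-SVP stands for the gap at B3LYP-D3(BJ)/def2-TZVP, give or take 1.0 kcal/mol in eight cases of ten; the barriers themselves move at least twice as far: 1.3 kcal/mol in the median against 0.3 kcal/mol; how true either level is lies outside these numbers. This pair's own move of the gap, 0.1 kcal/mol, lies within the 1.0 kcal/mol of eight in ten; the order of the two holds, with the 2-pyridyl member the lower at B3LYP-D3(BJ)/def2-SVP as at B3LYP-D3(BJ)/def2-TZVP.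

How often such an estimate holds was counted on some computed cases of the class; for further cases it may hold less often.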